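As a synthetic chemist I start this reaction, `COC(=O)[C:2]#[N+:3][N-:1]C.COC(=O)[C:8]#[N:7]>>COC(=O)[c:2]1[n:3][n:1](C)[c:8](C(=O)OC)[n:7]1`, at the frontier orbitals, and the two molecules need names for that: partner A is `C[N-:1][N+:3]#[C:2]C(=O)OC`, which bears N1, C2 and N3, and partner B is `COC(=O)[C:8]#[N:7]`, which bears N7 and C8. Partner A has the HOMO of partner A at -6.5 eV at B3LYP-D3(BJ)/def2-SVP and the LUMO of partner A at -1.3 eV at B3LYP-D3(BJ)/def2-SVP. Partner B has the HOMO of partner B at -8.9 eV at B3LYP-D3(BJ)/def2-SVP and the LUMO of partner B at -2.1 eV at B3LYP-D3(BJ)/def2-SVP. Pairing each filled orbital with the empty one across the way, the gap from the HOMO of partner B to the LUMO of partner A at B3LYP-D3(BJ)/def2-SVP, 7.6 eV, is larger than the gap from the HOMO of partner A to the LUMO of partner B at B3LYP-D3(BJ)/def2-SVP, 4.5 eV.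

Now the drawing. In partner A, C2 carries an ester group and is triple-bonded to N3, which has the formal plus charge. N3 is joined to N1, which has the formal minus charge and a methyl group. In partner B, C8 carries the other ester group and is triple-bonded to N7. Two bonds have to form, C2-N7 and N1-C8, and no bond breaks. The product is a five-membered ring with an ester group on each of two ring carbons.

The step drawn here, read from left to right, is a 1,3-dipolar cycloaddition of a nitrile imine to a nitrile.

How long are the new bonds at the saddle point, how far has each come, and where on the path does that point lie? The optimised structure has lengths of 2.11 Å for C2-N7 and 2.30 Å for N1-C8 at the transition state. The charges are IAO charges and the bond orders are of Wiberg's kind, in the IAO basis, at B3LYP-D3(BJ)/def2-SVP. The new bonds carry C2-N7 with a bond order of 0.28 at the transition state and N1-C8 with a bond order of 0.18. The two triple bonds of the drawing appear as C2-N3 with a bond order of 1.99 and N7-C8 with a bond order of 2.63. In the calculation, the two forming bonds have made 18% of their change in bond order on average, and the saddle point is early. Also, along the path the bonds change in one stage.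

Which partner gives electrons on the way up? Here partner A has given up 0.08 e of charge at the transition state, and partner B has taken up 0.08 e of charge at the transition state.

How high is the climb? The level is ωB97M-V/def2-TZVP//B3LYP-D3(BJ)/def2-SVP in the gas phase and the energies are given in free energy (harmonic, 1 M), unless something else is named; a barrier is counted from the complex of the two partners. The step has a 15.0 kcal/mol barrier in free energy (harmonic, 1 M) above the complex of the two partners at ωB97M-V/def2-TZVP//B3LYP-D3(BJ)/def2-SVP in the gas phase.

What does it cost, in electronic energy, to bend each partner into shape? Here, the electronic distortion energy of partner B at B3LYP-D3(BJ)/def2-SVP in the gas phase, 1.8 kcal/mol, is smaller than that of partner A, 13.8 kcal/mol. Against that stands an electronic interaction energy of -13.6 kcal/mol between the two distorted partners at the transition state at B3LYP-D3(BJ)/def2-SVP in the gas phase.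

And where does the step end? The ring closes with a -77.5 kcal/mol reaction energy in free energy (harmonic, 1 M) between the minima at the two ends of the path at ωB97M-V/def2-TZVP//B3LYP-D3(BJ)/def2-SVP in the gas phase.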